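Student: In this ring closure, how far have the two new bonds come at the transition state, and how high is the barrier?

Tutor: Which atoms have to find each other, and how much of that joining has happened at the top of the path? Begin with the reaction as drawn: `CC(=O)[C:7]#[N+:4][N-:8]C.C[C:2](c1ncco1)=[S:9]>>CC(=O)[C:7]1=[N:4][N:8](C)[C@:2](C)(c2ncco2)[S:9]1`

As drawn, from left to right, this step is a 1,3-dipolar cycloaddition of a nitrile imine to a thiocarbonyl group. Partner A is `C[N-:8][N+:4]#[C:7]C(C)=O`, which bears N4, C7 and N8, and partner B is `C[C:2](=[S:9])c1ncco1`, which bears C2 and S9.

Look at what sits on the reacting atoms. In partner A, a chain of three atoms runs from C7 through N4 to N8. C7 carries an acetyl group and N8 carries a methyl group; N4 bears the positive formal charge and N8 the negative one. In partner B, C2 carries a methyl group and an oxazole ring, and it is double-bonded to S9. Two bonds form, C7-S9 and N8-C2. They close a ring of five atoms: C7, N4, N8, C2 and S9. In the product, C7-N4 is a double bond where partner A has a triple bond, and S9-C2 drops to a single bond.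

Now take the questions one at a time. How long are the new bonds at the top? The optimised structure has 2.53 Å for C7-S9 and 2.59 Å for N8-C2 at the transition state, and the path ends with C7-S9 measuring 1.80 Å at the product end of the path and N8-C2 measuring 1.48 Å.

How far has each bond come in electronic terms? The charges are IAO charges and the bond orders are of Wiberg's kind, in the IAO basis, at B3LYP-D3(BJ)/def2-SVP. C7-S9 has covered 22% of the way to its product bond order at the transition state, and N8-C2 has covered 14% of the way to its product bond order. And the bonds inside each partner? The same structure has a bond order of 2.04 for C7-N4 and a bond order of 1.60 for S9-C2. On average the two forming bonds stand at 18% of their change in bond order, and this is an early transition state.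

Which way does charge move between the two molecules? Partner A has given up 0.09 e of charge at the transition state, and partner B has taken up 0.09 e of charge at the transition state.

Now the energies. The level is ωB97M-V/def2-TZVP//B3LYP-D3(BJ)/def2-SVP in the gas phase and the energies are given in electronic energy, unless something else is named; a barrier is counted from the separated molecules. What does it cost to bend each partner into its shape at the top? The electronic distortion energy of partner A at B3LYP-D3(BJ)/def2-SVP in the gas phase, 6.1 kcal/mol, is larger than that of partner B, 1.4 kcal/mol. Against that cost stands an electronic interaction energy of -15.5 kcal/mol between the two distorted partners at the transition state at B3LYP-D3(BJ)/def2-SVP in the gas phase.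

How high is the barrier, then? Counted from the complex, the calculation gives a barrier of 6.4 kcal/mol in electronic energy above the complex of the two partners at ωB97M-V/def2-TZVP//B3LYP-D3(BJ)/def2-SVP in the gas phase. Counted from the two free partners, it comes to a barrier of -3.6 kcal/mol in electronic energy above the separated molecules at ωB97M-V/def2-TZVP//B3LYP-D3(BJ)/def2-SVP in the gas phase. The separated molecules first bind to a complex that lies 10.0 kcal/mol below them; the saddle point lies above that complex and below the separated molecules: hence the minus sign.

Where does the step end? The closed ring stands at a -67.1 kcal/mol reaction energy in electronic energy between the separate, relaxed molecules of the two sides at ωB97M-V/def2-TZVP//B3LYP-D3(BJ)/def2-SVP in the gas phase.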